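In `CC(=O)[C:9]#[N+:8][N-:2]C.Fc1cc(F)cc([C:7]#[N:4])c1>>CC(=O)[c:9]1[n:8][n:2](C)[c:7](-c2cc(F)cc(F)c2)[n:4]1` two bonds have to be made, C9-N4 and N2-C7, and none has to be broken outright: no atom leaves a partner. The step drawn here, read from left to right, is a 1,3-dipolar cycloaddition of a nitrile imine to a nitrile.

One reactant, `C[N-:2][N+:8]#[C:9]C(C)=O`, is an open chain. A methyl group sits on N2, which carries the formal minus charge. N2 is bonded to N8, which carries the formal plus charge, and N8 is joined by a triple bond to C9. C9 bears an acetyl group, a ketone carbonyl with its own methyl. The other reactant, `[N:4]#[C:7]c1cc(F)cc(F)c1`, is a benzene ring with a cyano group, in which C7 is triple-bonded to N4, and two fluorines, each meta to the cyano group.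

The product, `CC(=O)[c:9]1[n:4][c:7](-c2cc(F)cc(F)c2)[n:2](C)[n:8]1`, is a single molecule built on a five-membered triazole ring that runs C9, N8, N2, C7, N4 and back to C9, with three nitrogens and two carbons. C9-N8 and N4-C7, each drawn triple in its reactant, are double bonds in a Kekulé drawing of this ring. The product is drawn without formal charges, so the plus on N8 and the minus on N2 are gone. At the reacting atoms, C9 carries the acetyl group, N2 the methyl group and C7 the difluorophenyl ring, while N4 has only its two ring neighbours.

Electronic energies in the gas phase are used throughout; a reaction energy is the difference between the separate, relaxed molecules of the two sides; the two levels differ in how the energy is computed, not in the structures: the geometries are those of B3LYP-D3(BJ)/def2-SVP. At B3LYP/def2-SVP this step's reaction energy is -75.7 kcal/mol; at B3LYP-D3(BJ)/def2-SVP it is -82.7 kcal/mol; that is a shift of -7.0 kcal/mol. Within the class, over 63 counted steps, shifts run from -7.2 kcal/mol to -4.5 kcal/mol in eight cases of ten, with a median of -6.2 kcal/mol; this step, one of those counted, lies inside that span. For a further step of this class, take 6.2 kcal/mol off its reaction energy at B3LYP/def2-SVP to estimate the one at B3LYP-D3(BJ)/def2-SVP; 1.7 kcal/mol is the margin, as far as that span reaches from the median; such a margin covers the move from one level to the other and says nothing of the error left at the second. This step by the rule: -75.7 kcal/mol less 6.2 kcal/mol comes to -81.9 kcal/mol, where B3LYP-D3(BJ)/def2-SVP gives -82.7 kcal/mol, 0.8 kcal/mol away, inside the margin.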